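In `COC(=O)C[C:7](=[CH2:4])[C:8](C(=O)OC)=[N+:9]=[N-:3]>>COC(=O)C[C:7]1=[C:8](C(=O)OC)[N:9]=[N:3][CH2:4]1`, C8 is the diazo carbon: it bears a methyl ester group and is bonded to C7 and N9, and the diazo unit runs from C8 through N9 to the terminal N3. As drawn, N9 carries a positive formal charge and N3 a negative one. The neighbouring atom C7 carries a methylene side chain that ends in a second methyl ester group. C7 is also joined by a double bond to C4, a methylene end with two hydrogens and no further substituent. As drawn, from left to right, this step is a 1,5-electrocyclisation of a vinyldiazo compound to a 3H-pyrazole.

The reactant holds an open chain of five atoms, C4, C7, C8, N9 and N3, with C4 and N3 as its two ends. C4-N3 is the one bond that forms, and it closes this chain into a ring of five atoms. No bond is marked as breaking in the drawing. In the same step, C4-C7 and C8-N9 drop to single bonds and C7-C8 rises to a double bond. N9-N3 is drawn as a double bond on both sides of the arrow. The new ring therefore contains a carbon-carbon double bond between C7 and C8 and a nitrogen-nitrogen double bond, with C4 as its methylene member, now bonded to N3. The formal charges on N9 and N3 are gone. Neither ester group takes part in a bond change, and no hydrogen changes place. The geometries come from B3LYP-D3(BJ)/def2-SVP; the barriers, electronic energies in the gas phase, count from the reactant at its lowest located minimum. From B3LYP-D3(BJ)/def2-SVP to ωB97M-V/def2-TZVP this step's barrier goes from 27.4 kcal/mol to 28.5 kcal/mol: by +1.1 kcal/mol. Of its class 54 steps are computed alike: for them that move has a median of +0.5 kcal/mol, and eight of ten lie between -0.5 kcal/mol and +1.0 kcal/mol: this step lies over the upper end of that span. The class's median move, +0.5 kcal/mol, is small: what counts on a next step of this class computed alike is the allowance: the barrier at B3LYP-D3(BJ)/def2-SVP with the median added came within 1.0 kcal/mol of the barrier at ωB97M-V/def2-TZVP in eight of ten or more of these steps. This step's own sum, 27.9 kcal/mol, misses its barrier at ωB97M-V/def2-TZVP by 0.6 kcal/mol: within the allowance.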